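`c1(-c2[n:6][c:5](cc3cccnc32)[N:8]2[CH2:7][CH2:1][CH:2]([CH2:9]O)[CH2:4][CH2:3]2)cc(ccc1)C#N`

The part that moves is the saturated ring C7-C1-C2-C4-C3-N8, and the whole molecule is drawn here: `c1(-c2[n:6][c:5](cc3cccnc32)[N:8]2[CH2:7][CH2:1][CH:2]([CH2:9]O)[CH2:4][CH2:3]2)cc(ccc1)C#N`. No bond forms or breaks: this is a piperidine ring leaving its chair. Every atom of that ring takes part in the folding, and each carries a group or a neighbour along with it. N8 has three bonds: two stay inside the ring, to C3 and C7, and the third leaves it for C5. C5 is an aromatic carbon in a fused pair of rings, each of which holds a nitrogen, and N6 stands directly beside C5 in that system. The carbon on the far side of N6 bears a cyanophenyl group, which plays no part in the folding. Across the saturated ring from N8 lies C2, flanked by C1 and C4. C2 bears C9, the carbon of a hydroxymethyl group, and this is the only substituent on the ring carbons. Both energies and geometries stem from a neural network potential named OrbMol v2.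

The drawing leaves several questions open. Does C9 stand axial or equatorial on C2 at the start? Does that position settle which chair of the ring lies lower? What shape does the ring reach when it leaves the chair? Does N8 stay pyramidal or go flat along the way? How far does the arrangement about C5-N8 stray from flat at the top of the climb? How high is that climb?

C9 on C2 is axial in the starting chair. A chair with an axial group need not be the lower of the ring's two chairs. A chair lies at the start and a twist-boat at the end. In the chair the total of the bond angles around N8 is about 350°, at the transition state 347°, in the twist-boat about 350°. The departure from flat about C5-N8 is about 20° at the saddle point. The potential was trained to match ωB97M-V with def2-TZVPD. The energies of the motion come next. Gas-phase electronic energy is meant, measured from the starting minimum. Leaving the chair, the ring faces a climb of 8.1 kcal/mol to the saddle point. One initial conformer underlies the barrier. The twist-boat has a return barrier of 4.7 kcal/mol in front of it. The second minimum sits 3.4 kcal/mol above the first. This answer covers a single path between these minima. Other ways out of this chair, and the other chair, were not computed.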